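Two bonds have to be made in `FC(F)(F)O[C:2](/[CH:6]=[CH:4]/COC[CH:3]=[CH2:1])=[CH2:5]>>FC(F)(F)O[C:2]1=[CH:6][C@@H:4]2COC[C@H:3]2[CH2:1][CH2:5]1`: C4-C3 and C5-C1. The drawing breaks none outright; C4-C6, C2-C5 and C3-C1 each drop to a single bond, and C6-C2 rises to a double bond. As drawn, from left to right, this step is an intramolecular Diels-Alder reaction. The product carries a six-membered carbocycle fused to a five-membered ring that holds the ether oxygen, and the trifluoromethoxy group stays on C2. The ring fusion at the saddle point is trans.

How high does that saddle point stand, and what exactly does the word barrier mean for it? Which kind of energy is being quoted, and from which starting point is it counted? One saddle point admits several correct numbers, and a careful discussion keeps them apart.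

Here the level is ωB97M-V/def2-TZVP//B3LYP-D3(BJ)/def2-SVP in the gas phase, energies are told in electronic energy and a barrier is measured from the reactant at its lowest located minimum, save where something else is named. The calculation finds a 27.7 kcal/mol barrier above the reactant at its lowest located minimum, in electronic energy at ωB97M-V/def2-TZVP//B3LYP-D3(BJ)/def2-SVP in the gas phase. Vibration enters through the zero-point term, which gives a 28.4 kcal/mol barrier above the reactant at its lowest located minimum, in electronic energy with zero-point energy at ωB97M-V/def2-TZVP//B3LYP-D3(BJ)/def2-SVP in the gas phase. Thermal terms come next, and the step then has a 27.2 kcal/mol barrier above the reactant at its lowest located minimum, in enthalpy at ωB97M-V/def2-TZVP//B3LYP-D3(BJ)/def2-SVP in the gas phase. Free energy is the next kind, with a 31.6 kcal/mol barrier above the reactant at its lowest located minimum, in free energy (harmonic, 1 atm) at ωB97M-V/def2-TZVP//B3LYP-D3(BJ)/def2-SVP in the gas phase.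

The treatment of low modes after Grimme gives each vibration an entropy between that of a harmonic oscillator and that of a free rotor, closer to the rotor the softer the vibration, while zero-point energy and enthalpy stay harmonic. With that treatment the calculation arrives at a 30.5 kcal/mol barrier above the reactant at its lowest located minimum, in free energy (low modes after Grimme, 1 atm) at ωB97M-V/def2-TZVP//B3LYP-D3(BJ)/def2-SVP in the gas phase. The remaining variation is the standard state. For the harmonic treatment it yields a 31.6 kcal/mol barrier above the reactant at its lowest located minimum, in free energy (harmonic, 1 M) at ωB97M-V/def2-TZVP//B3LYP-D3(BJ)/def2-SVP in the gas phase. For the treatment after Grimme it yields a 30.5 kcal/mol barrier above the reactant at its lowest located minimum, in free energy (low modes after Grimme, 1 M) at ωB97M-V/def2-TZVP//B3LYP-D3(BJ)/def2-SVP in the gas phase.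

From where is the barrier counted? Both reacting ends belong to one molecule, so no separated partners come into the count. Every figure so far starts from the reactant at its lowest located minimum. The path itself begins at a minimum of its own, and from that starting point the calculation gives a 23.1 kcal/mol barrier above the minimum at the reactant end of the path, in electronic energy at ωB97M-V/def2-TZVP//B3LYP-D3(BJ)/def2-SVP in the gas phase.

Where does the step lead? The path ends with a reaction energy of -41.4 kcal/mol between the minima at the two ends of the path, in electronic energy at ωB97M-V/def2-TZVP//B3LYP-D3(BJ)/def2-SVP in the gas phase. The same path carries a reaction energy of -38.8 kcal/mol between the minima at the two ends of the path, in electronic energy at B3LYP-D3(BJ)/def2-SVP in the gas phase.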